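Class, look at the board: `F[B:8](F)[CH2:7]/[CH:3]=[CH:2]/C1CCCC1>>F[B:8](F)[C@H:2](C1CCCC1)[CH:3]=[CH2:7]`. The first thing the forecaster thought was that boron would have to cross the allyl unit in one move. Now read the drawing with your own eyes. On the left, B8 carries two fluorines and sits on C7, a methylene end, while C3 and C2 share the double bond and C2 bears the cyclopentyl group. On the right, B8 sits on C2 and the double bond lies between C7 and C3. So B8-C2 forms, B8-C7 breaks, C3-C2 drops to a single bond and C7-C3 rises to a double bond. As drawn, from left to right, this step is a 1,3-borotropic shift of an allylboron compound.

What did the forecaster make of this? It reasoned that boron would bridge C7 and C2 in a cyclic arrangement. The forecaster argued that the empty p orbital on boron would be what allowed the shift.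

How high should the barrier be? The forecaster reasoned that the two fluorines would donate into that orbital and dampen its acceptor character. A weaker bridging contact should then mean a higher barrier than for a boron with alkyl groups alone.

And the distances? The two boron-carbon distances at the saddle should be long and alike. The forecaster expected the bond to C2 to be the longer of the two, since C2 would be the more substituted end.

What about the look of the transition state? The forecaster reasoned that an internal alkene giving way to a terminal one would cost something. It concluded that the transition state would be central.

So what does the calculation find? The saddle point carries a single imaginary frequency of 494i cm-1, and the path has a single stage.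

Take the new bond. The path ends with a B8-C2 distance of 1.57 Å at the product end of the path, and the optimised saddle has a B8-C2 distance of 1.79 Å at the transition state. The forecast of 2.08 Å for B8-C2 is 0.29 Å longer than the calculated value.

Now the bond that breaks. The path opens with a B8-C7 distance of 1.57 Å at the reactant end of the path, and the saddle has a B8-C7 distance of 1.85 Å at the transition state. The forecast of 1.98 Å for B8-C7 is 0.13 Å longer than the calculated value and counts as a hit. Side by side, B8-C2 at the transition state, 1.79 Å, is shorter than B8-C7, 1.85 Å. The forecast that the bond to C2 would be the longer of the two does not hold.

A word on terms before we look at the bonding: by bond order is meant the Wiberg bond order in the IAO basis, by charge the IAO charge, at B3LYP-D3(BJ)/def2-SVP. At the saddle you find B8-C2 with a bond order of 0.55 at the transition state and B8-C7 with a bond order of 0.52. The carbon frame shows C7-C3 with a bond order of 1.30 and C3-C2 with a bond order of 1.25. How far have the two boron bonds come? B8-C2 has covered 57% of the way to its product bond order, and B8-C7 has covered 47% of the way to its product bond order. The two forming and breaking bonds have made 52% of their change in bond order on average. The blind forecast that the transition state would be central holds: the saddle point is central.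

What does the motion at the saddle look like? Of the stretching of the two forming and breaking bonds in the imaginary mode, B8-C2 makes up 43%.

And the charges? Boron goes from a charge of 0.74 e on B8 at the reactant end of the path to a charge of 0.66 e on B8 at the transition state. The carbon that lets go goes from a charge of -0.44 e on C7 at the reactant end of the path to a charge of -0.36 e on C7 at the transition state. The carbon that receives boron goes from a charge of -0.13 e on C2 at the reactant end of the path to a charge of -0.21 e on C2 at the transition state.

Now the energies: unless something else is named, barriers are counted from the reactant at its lowest located minimum and given in free energy (low modes after Grimme, 1 M), in the gas phase, at ωB97M-V/def2-TZVP//B3LYP-D3(BJ)/def2-SVP. The step as drawn comes with a reaction energy of 3.5 kcal/mol at ωB97M-V/def2-TZVP//B3LYP-D3(BJ)/def2-SVP in the gas phase, in free energy (low modes after Grimme, 1 M), between the reactant and the product, each at its lowest located minimum.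

How high is the pass, then? The calculation gives a barrier of 32.2 kcal/mol at ωB97M-V/def2-TZVP//B3LYP-D3(BJ)/def2-SVP in the gas phase, in free energy (low modes after Grimme, 1 M), above the reactant at its lowest located minimum. The blind forecast of 22.0 kcal/mol for the barrier in free energy (low modes after Grimme, 1 M) above the reactant at its lowest located minimum at ωB97M-V/def2-TZVP//B3LYP-D3(BJ)/def2-SVP in the gas phase lies 10.2 kcal/mol under the calculated value.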